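`Nc1ncnc2c1c(-c1ccc3cccnc3c1)cn2CC1C[CH2:2][N:3]([C:4](=[O:1])[CH:5]=[CH2:6])[CH2:7]C1`

I start with C4-N3, the bond that moves. Here is the whole molecule. `Nc1ncnc2c1c(-c1ccc3cccnc3c1)cn2CC1C[CH2:2][N:3]([C:4](=[O:1])[CH:5]=[CH2:6])[CH2:7]C1` I read it outward from that bond. C4 carries O1 and a vinyl group, C5-C6. N3 sits in a piperidine ring and is bonded to C2 and C7, both ring methylenes. Opposite N3 in that ring, a carbon carries a methylene link. That link runs to a ring nitrogen of a fused heteroaromatic core, which holds an amino group and a quinoline arm. The step is a rotation about the carbon-nitrogen bond of a tertiary amide. I take O1 as my marker. The side of O1 is held by C7 at the start and by C2 at the end. A single calculation supplies every value I use. The numbers come from OrbMol v2, a neural network potential.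

Before I looked at any value, I made a blind forecast from the drawing. I saw a piperidine branched opposite its nitrogen, and I reasoned that swapping its methylenes across the amide gives essentially the same molecule. The heteroaromatic arm sits far away, so I looked for almost no energy change, with only a small residual from imperfect relaxation or the arm's orientation. I thought the barrier comes from losing the donation of the N3 lone pair into the C4 carbonyl, and a dialkyl amide nitrogen is a good donor. I then trimmed it a little, because the vinyl group competes through cross-conjugation with the carbonyl and because strain between vinyl and the nearby ring methylene already burdens the planar form. I trimmed it again, since the gas phase offers nothing to stabilise the polar planar form. At the top I pictured N3 going pyramidal and C4-N3 stretching to essentially a single bond.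

Now I open the calculation and take the energies first. Read electronic energy, gas phase, counted from the start. I find a 12.0 kcal/mol barrier. Only one starting conformer was followed. Now my forecast faces it. On the barrier the forecaster said 15.0 kcal/mol, which is 3.0 kcal/mol too high. The same profile gives 13.1 kcal/mol for the reverse step. What about the ends? Counted from the start, the final form is 1.1 kcal/mol lower. The forecast of 0.1 kcal/mol for end minus start was 1.2 kcal/mol too high. Where does that gap sit? The drawing makes C7 and C2 equivalent: the two ends differ only in how the rest is folded.

Next I walk through the geometry, starting with the bond I began from. What does C4-N3 do? At the start C4-N3 is 1.37 Å, at the saddle point 1.43 Å, at the end 1.37 Å. For the axis at the saddle point the guess was 1.45 Å, 0.02 Å too long. What happens at the nitrogen? The angle sum at N3 is 355° at the start, about 340° at the saddle point and 352° at the end. How do the ring methylenes travel around the bond? The torsion O1-C4-N3-C7 is about 0° at the start, 62° at the saddle point and about 150° at the end. The torsion O1-C4-N3-C2 reads -66° at the saddle point, against about -155° at the start and about 5° at the end. What does the top look like from the carbonyl? At the saddle point both groups on N3 lean toward O1, one on each face of the carbonyl plane. Do the neighbouring bonds answer? At the saddle point C4-O1 comes to 1.21 Å; it is 1.22 Å at the start and 1.22 Å at the end. C4-C5 is 1.50 Å at the start, 1.48 Å at the saddle point and 1.50 Å at the end. Does the vinyl side stay still? C5-C4 turns as well on the way. The tilt about C5-C4, counted from flat, reads about 0° at the saddle point, against about 55° at the start and about 50° at the end. I also keep in mind what this path leaves out. Only one of the two ways over the top was computed. One note remains. The potential learned from ωB97M-V/def2-TZVPD.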